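The bonds to make and break are read from `COC[C:5](=[CH2:1])[CH2:2][B-:3](F)(F)[N+:8](C)=[CH2:9]>>COC[C:5]([CH2:1][CH2:9][N:8](C)[B:3](F)F)=[CH2:2]`: C1-C9 forms and C2-B3 breaks.

The step drawn here, read from left to right, is a transfer of the allyl group from boron to the imine carbon within the adduct of an allylborane with an imine, over a ring of six, giving an aminoborane.

What stands at the reacting atoms in the reactant? B3 bears two fluorine atoms, C2 and N8, and carries a formal negative charge. N8 carries a formal positive charge, bears a methyl group and is double-bonded to C9, a methylene end. C2 is a methylene carbon joined to C5. C5 bears a methoxymethyl group and is double-bonded to C1, the other methylene end.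

Which drawn bonds change besides the two named? C1-C5 drops to a single bond, C5-C2 rises to a double bond, and N8-C9 drops to a single bond.

What is new in the product? The C1-C9 bond links C5 through two methylene carbons to N8, C2 is a methylene end, and neither B3 nor N8 bears a formal charge.

How do the reacting atoms lie at the saddle point? C1, C5, C2, B3, N8 and C9 form a ring of six atoms, in a chair.

Barriers from the reactant at its lowest located minimum, in electronic energy, in the gas phase, on geometries optimised at B3LYP-D3(BJ)/def2-SVP.

Between B3LYP-D3(BJ)/def2-SVP and B3LYP-D3(BJ)/def2-TZVP this step's barrier moves by +1.4 kcal/mol: from 3.9 kcal/mol to 5.3 kcal/mol.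

Of its class 192 steps are computed alike: for them that move has a median of +1.4 kcal/mol, and eight of ten lie between +1.0 kcal/mol and +1.9 kcal/mol: this step lies inside that span.

The rule to carry over to a next step of this class computed alike: barrier at B3LYP-D3(BJ)/def2-SVP plus the class's median gives the barrier at B3LYP-D3(BJ)/def2-TZVP, within 0.5 kcal/mol for eight of ten or more of the steps counted.

By themselves this step's two barriers differ by 1.4 kcal/mol; once the median is added the distance is 0.0 kcal/mol (the sum: 5.3 kcal/mol): within the allowance.

The 192 steps counted include this step.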